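The question: for the step `C[O:2][C@@H:7](N)[CH:6](O)O>>C[O:2][C:6](O)(O)[CH2:7]N`, how high is the barrier, how long are the two breaking bonds at the transition state, and what does that transition state look like?

The forecaster thought at once of a concerted exchange of two groups between neighbouring carbons. As drawn, C6 carries two hydroxyl groups and H6, and C7 carries an amino group, a hydrogen and the methoxy oxygen O2. C6-H6 and C7-O2 break, while C7-H6 and C6-O2 form. In the product, C6 bears three oxygens and C7 bears two hydrogens. The forecaster pictured both migrating groups bridging the carbon-carbon bond at the same time. The forecaster reasoned that the hydrogen would sit in a three-center arrangement on one side of that bond, while the oxygen would do likewise on the other. The forecaster judged that the two carbons would take on partial trigonal character with only weak stabilization.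

The forecaster expected some help from the substituents. The amino group on C7 should ease the departure of the methoxy oxygen, and the hydroxyl groups on C6 should ease the loss of the hydrogen from that carbon. Yet the forecaster judged that swapping a hydrogen and an alkoxy group across a carbon-carbon bond would be costly in itself, and it expected the barrier to reflect that cost.

For the geometry, the forecaster reasoned that the hydrogen would bridge the two carbons nearly symmetrically, so the C6-H6 bond should be clearly stretched. The forecaster expected the oxygen to migrate later and more loosely as the heavier, more polarizable group, which should leave C7-O2 considerably elongated. The forecaster concluded from both bond changes that the transition state would be central.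

Now the energy of the step. Energies are given in electronic energy at B3LYP-D3(BJ)/def2-SVP in the gas phase, unless something else is named, and a barrier is counted from the minimum at the reactant end of the path. The calculation arrives at a barrier in electronic energy above the minimum at the reactant end of the path at B3LYP-D3(BJ)/def2-SVP in the gas phase that comes to 77.8 kcal/mol. The blind forecast of 55.0 kcal/mol for the barrier in electronic energy above the minimum at the reactant end of the path at B3LYP-D3(BJ)/def2-SVP in the gas phase came out 22.8 kcal/mol too low. The saddle point has a single imaginary frequency of 1103i cm-1. The product `COC(O)(O)CN` comes with a -12.3 kcal/mol reaction energy in electronic energy between the minima at the two ends of the path at B3LYP-D3(BJ)/def2-SVP in the gas phase.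

Next, the bonds to the migrating hydrogen. The path opens with a C6-H6 distance of 1.12 Å at the reactant end of the path, and the optimised saddle point has a C6-H6 distance of 1.66 Å at the transition state. The forecast of 1.35 Å for C6-H6 came out 0.31 Å too short. The receiving carbon shows a C7-H6 distance of 1.47 Å, and the path ends with a C7-H6 distance of 1.10 Å at the product end of the path.

The oxygen side starts from a C7-O2 distance of 1.40 Å at the reactant end of the path and reaches a C7-O2 distance of 1.94 Å at the transition state. For this bond, the forecast of 1.95 Å for C7-O2 came out 0.01 Å too long, which counts as a hit. The new bond to the oxygen stands at a C6-O2 distance of 2.51 Å, and the path closes with a C6-O2 distance of 1.43 Å at the product end of the path.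

What remains is the electronic picture of the saddle point. The charges are IAO charges and the bond orders are of Wiberg's kind, in the IAO basis. The migrating hydrogen goes from H6 with a charge of 0.08 e at the reactant end of the path to H6 with a charge of -0.06 e at the transition state. The oxygen goes from O2 with a charge of -0.38 e at the reactant end of the path to O2 with a charge of -0.66 e at the transition state. The carbon that gives up the hydrogen goes from C6 with a charge of 0.28 e at the reactant end of the path to C6 with a charge of 0.53 e at the transition state, and the carbon that gives up the oxygen goes from C7 with a charge of 0.19 e at the reactant end of the path to C7 with a charge of 0.04 e at the transition state.

Among the bonds themselves, the bond order of C6-H6 at the transition state, 0.26, is smaller than that of C7-O2, 0.34, and the bond order of C6-O2 at the transition state, 0.05, is smaller than that of C7-H6, 0.44. The motion across the saddle point comes next. Of the stretching of the four forming and breaking bonds in the imaginary mode, C7-H6 makes up 58%, and of the stretching of the four forming and breaking bonds in the imaginary mode, C6-H6 makes up 30%. Of the stretching of the four forming and breaking bonds in the imaginary mode, C7-O2 makes up 12%, and of the stretching of the four forming and breaking bonds in the imaginary mode, C6-O2 makes up 1%.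

How far has each bond come? C6-H6 has covered 72% of the way to its product bond order at the transition state, and C7-H6 has covered 46% of the way to its product bond order. C7-O2 has covered 67% of the way to its product bond order, and C6-O2 has covered 2% of the way to its product bond order. On average the four forming and breaking bonds stand at 47% of their change in bond order, with a synchronicity of 0.68 at the transition state. As to the position along the path, the blind forecast that the transition state would be central holds: the saddle point is central.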